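`C1CC[S:1]C1.C[S+:6](C)[CH3:7]`

Notes to self. S1 sits in a five-membered ring of four carbons and one sulfur, with a ring methylene on each side and no formal charge. S6 is different: it carries three methyl groups and the positive charge, and C7 is one of those methyls. The step as drawn: `C1CC[S:1]C1.C[S+:6](C)[CH3:7]>>C1CC[S+:1]([CH3:7])C1.C[S:6]C`. The step drawn here, read from left to right, is a bimolecular transfer of an alkyl group from an onium salt to a sulfide. S1-C7 forms and C7-S6 breaks, so the positive charge passes from S6 to S1 and the ring sulfur ends up with a methyl group.

Two questions can be put to the structures before any number: how far does the energy move over the whole step, and how high is the pass?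

The forecaster reasoned that the two sides were close to an even exchange. It reasoned that the ring held its two arms back and left the lone pairs on S1 more exposed. The forecaster judged S1 a somewhat better donor than the sulfur of the open-chain sulfide. It expected the cyclic cation to be a little more stable relative to its parent sulfide. The forecaster concluded that the step should run downhill.

For the pass, the forecaster reasoned that transfers between sulfur centres were intrinsically slow. It argued that soft and diffuse lone pairs would form and break long and weak bonds to carbon. It argued that C7 had to pass through a planar arrangement between two sulfur atoms bearing alkyl groups. It thought that the polar continuum would slightly disfavour a transition state with shared charge.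

Now to the calculation. The level is ωB97M-V/def2-TZVP//B3LYP-D3(BJ)/ma-def2-SVP (with p functions on hydrogen) in a conductor-like polarizable continuum model of acetonitrile, the energies are given in electronic energy and a barrier is counted from the separated molecules, unless something else is named; the geometries were optimised in that medium too.

Bare electronic energy is the place to begin, and from the separated molecules the calculation gives a 25.1 kcal/mol barrier in electronic energy above the separated molecules at ωB97M-V/def2-TZVP//B3LYP-D3(BJ)/ma-def2-SVP (with p functions on hydrogen) in a conductor-like polarizable continuum model of acetonitrile. The blind forecast of 22.0 kcal/mol for the barrier in electronic energy above the separated molecules at ωB97M-V/def2-TZVP//B3LYP-D3(BJ)/ma-def2-SVP (with p functions on hydrogen) in a conductor-like polarizable continuum model of acetonitrile was 3.1 kcal/mol too low.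

Next on the ladder of energies comes a 24.9 kcal/mol barrier in electronic energy with zero-point energy above the separated molecules at ωB97M-V/def2-TZVP//B3LYP-D3(BJ)/ma-def2-SVP (with p functions on hydrogen) in a conductor-like polarizable continuum model of acetonitrile. The enthalpy of activation is the difference in enthalpy between the saddle point and the starting molecules, which means electronic energy with zero-point and thermal energy added on. For that quantity the saddle point has a 25.3 kcal/mol barrier in enthalpy above the separated molecules at ωB97M-V/def2-TZVP//B3LYP-D3(BJ)/ma-def2-SVP (with p functions on hydrogen) in a conductor-like polarizable continuum model of acetonitrile.

Free energy is the next rung, and the harmonic treatment yields a 33.9 kcal/mol barrier in free energy (harmonic, 1 atm) above the separated molecules at ωB97M-V/def2-TZVP//B3LYP-D3(BJ)/ma-def2-SVP (with p functions on hydrogen) in a conductor-like polarizable continuum model of acetonitrile. Changing only the standard state yields a 32.0 kcal/mol barrier in free energy (harmonic, 1 M) above the separated molecules at ωB97M-V/def2-TZVP//B3LYP-D3(BJ)/ma-def2-SVP (with p functions on hydrogen) in a conductor-like polarizable continuum model of acetonitrile. Changing only the treatment of the low modes brings a 35.4 kcal/mol barrier in free energy (low modes after Grimme, 1 atm) above the separated molecules at ωB97M-V/def2-TZVP//B3LYP-D3(BJ)/ma-def2-SVP (with p functions on hydrogen) in a conductor-like polarizable continuum model of acetonitrile. With both changes in place the ladder ends at a 33.5 kcal/mol barrier in free energy (low modes after Grimme, 1 M) above the separated molecules at ωB97M-V/def2-TZVP//B3LYP-D3(BJ)/ma-def2-SVP (with p functions on hydrogen) in a conductor-like polarizable continuum model of acetonitrile.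

So far every barrier was counted from the separated molecules. The two partners can also start from the complex that they form. Counted from the complex of the two partners the barrier in electronic energy at B3LYP-D3(BJ)/ma-def2-SVP (with p functions on hydrogen) in a conductor-like polarizable continuum model of acetonitrile is 3.0 kcal/mol higher than counted from the separated molecules. One caution: in a basis of this size each partner borrows the other's basis functions once the two are close, which lowers the complex and the transition state by a few kcal/mol against the separated molecules (basis-set superposition).

Now the count from that complex. It opens with a 27.0 kcal/mol barrier in electronic energy above the complex of the two partners at ωB97M-V/def2-TZVP//B3LYP-D3(BJ)/ma-def2-SVP (with p functions on hydrogen) in a conductor-like polarizable continuum model of acetonitrile. Beside it stands a 26.7 kcal/mol barrier in free energy (low modes after Grimme, 1 M) above the complex of the two partners at ωB97M-V/def2-TZVP//B3LYP-D3(BJ)/ma-def2-SVP (with p functions on hydrogen) in a conductor-like polarizable continuum model of acetonitrile.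

Last, where the step leads. This step closes with a reaction energy that comes to -0.7 kcal/mol in electronic energy between the minima at the two ends of the path at ωB97M-V/def2-TZVP//B3LYP-D3(BJ)/ma-def2-SVP (with p functions on hydrogen) in a conductor-like polarizable continuum model of acetonitrile. The geometry method alone gives a reaction energy that comes to -2.1 kcal/mol in electronic energy between the minima at the two ends of the path at B3LYP-D3(BJ)/ma-def2-SVP (with p functions on hydrogen) in a conductor-like polarizable continuum model of acetonitrile. The other count gives a reaction energy that comes to 0.6 kcal/mol in electronic energy between the separate, relaxed molecules of the two sides at ωB97M-V/def2-TZVP//B3LYP-D3(BJ)/ma-def2-SVP (with p functions on hydrogen) in a conductor-like polarizable continuum model of acetonitrile. On the energy of the whole step, the blind forecast of -3.0 kcal/mol for the reaction energy in electronic energy between the separate, relaxed molecules of the two sides at ωB97M-V/def2-TZVP//B3LYP-D3(BJ)/ma-def2-SVP (with p functions on hydrogen) in a conductor-like polarizable continuum model of acetonitrile was 3.6 kcal/mol too low.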